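In the labelled reaction `C[B:1](C)[CH2:3][C:7](c1cccc(F)c1)=[O:9]>>C[B:1](C)[O:9][C:7](c1cccc(F)c1)=[CH2:3]`, B1-O9 forms and B1-C3 breaks. As drawn, from left to right, this step is a 1,3-shift of boron from carbon to oxygen in an alpha-boryl ketone. The reactant is a ketone with a boron substituent on the carbon next to the carbonyl group. B1 carries two methyl groups and C3, three carbon neighbours in all. C3 is a methylene carbon, joined to B1 and to C7, and it bears two hydrogens. C7 is the carbonyl carbon: it has a double bond to O9, a single bond to C3 and a single bond to an aromatic ring. That ring is a six-membered carbon ring with one fluorine, placed meta to the ring carbon joined to C7. O9 is terminal in the reactant, bonded to C7 alone, and B1 and O9 have no bond between them as drawn. The reacting atoms thus make up a chain of four, B1, C3, C7 and O9, with boron at one end and oxygen at the other. Four bonds change in the drawing. C3-C7 rises to a double bond, and C7-O9 drops to a single bond. The product is a boron enolate, in which B1 bears its two methyl groups and O9, and C3 is a methylene end. The aromatic ring remains on C7, and C3 carries two hydrogens in both structures. Gas phase, electronic energies, barriers from the reactant at its lowest located minimum; the geometries come from B3LYP-D3(BJ)/def2-SVP. Between B3LYP/def2-SVP and B3LYP-D3(BJ)/def2-SVP this step's barrier moves by +0.9 kcal/mol: from 8.7 kcal/mol to 9.6 kcal/mol. Over 41 steps of the class, computed alike, that change has a median of +0.9 kcal/mol; its middle eight tenths run from +0.1 kcal/mol to +1.4 kcal/mol: this step lies inside that span. In eight of ten or more of these steps the class's median, added to the barrier at B3LYP/def2-SVP, gave the barrier at B3LYP-D3(BJ)/def2-SVP to within 0.8 kcal/mol: on a next step of the class computed alike allow for that much. For this step the sum is 9.6 kcal/mol and the barrier at B3LYP-D3(BJ)/def2-SVP 9.6 kcal/mol: 0.0 kcal/mol apart, within the allowance; with nothing added the two barriers lie 0.9 kcal/mol apart; this step is one of the 41 steps counted.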